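The forecaster was handed the drawn structures and the list of bonds that change, and it saw no number from the calculation. The reaction as drawn is `[c:4]1(c(c(nc(n1)C)N1CC(NC(c2c(N)c3c(C)c(Cl)nnc3s2)=O)C1)C)[Cl:8].C[S-:2]>>Cc1c(nnc2sc(C(=O)NC3CN(c4c([c:4]([S:2]C)nc(C)n4)C)C3)c(N)c21)Cl.[Cl-:8]`. What happens here is an attack of an anionic nucleophile on an aromatic carbon that carries a halogen. The chlorinated ring of the substrate is a six-membered ring with two nitrogens. The substrate carries a second chlorine on its fused ring system, and that one stays in place in the product. The sulfur S2 of the methanethiolate bears the negative charge. In this step C4-S2 forms and C4-Cl8 breaks.

From the structures the forecaster expected the ring nitrogens to activate C4, the neighbouring one directly and the second less so, a ranking that is probably mistaken, since the second is para to C4 and also takes up the charge directly by resonance. The forecaster reasoned that the azetidine nitrogen would feed its lone pair into the ring, and that the two methyl groups would add a little more electron density. The forecaster expected the naked anion in the gas phase to gain much of its charge stabilization on the amide or amino hydrogen. Reaching C4 might mean giving up part of that binding, which would raise the barrier. The forecaster thought that charge spreading into the ring nitrogens and the departing chlorine would hold the barrier down. The forecaster reasoned that a ring poor at holding negative charge would need a stretched C4-Cl8 in the transition structure. The forming C4-S2 should be longer there than in the product.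

Behind both energies and geometries stands a neural network potential, OrbMol v2. Values are gas-phase electronic energy, counted from the complex of both partners. Attack at C4 carries a barrier that comes to 14.3 kcal/mol; the blind forecast of 16.0 kcal/mol for the barrier proved 1.7 kcal/mol too high. The step as a whole comes with a -22.2 kcal/mol reaction energy from start to end of the path, with the products still together as one complex. Only one starting conformer and arrangement of the partners was followed.

Next, the two bonds, where bond orders (Wiberg) and charges are from GFN2-xTB. The saddle point has C4-S2 with a bond order of 0.26 in the transition structure. The product has C4-S2 of length 1.76 Å at the product end. The optimised transition state shows C4-S2 measuring 2.48 Å in the transition state; the forecast of 2.20 Å for C4-S2 was 0.28 Å too short.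

Now the bond to chlorine. The saddle point has C4-Cl8 with a bond order of 0.92. The reactant has C4-Cl8 at 1.75 Å at the reactant end. In the computed transition state stands C4-Cl8 measuring 1.78 Å at the transition state; the forecast of 2.10 Å for C4-Cl8 lay 0.32 Å too long. The potential stands in for ωB97M-V with def2-TZVPD. To agree with DFT on like steps, the energy of the saddle point was lowered by three tenths of a kcal/mol.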